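What are the barrier, the lengths of the forming bonds and the look of the transition state for the step `COc1ccc([N:2]=[N+:7]=[N-:4])cc1.OC[C:5]#[CH:1]>>COc1ccc(-[n:2]2[n:7][n:4][cH:1][c:5]2CO)cc1`?

The forecaster thought at once that the alkyne would be a poor partner for the azide without a metal catalyst. As drawn, from left to right, this step is a 1,3-dipolar cycloaddition of an azide to an alkyne. Partner A is `COc1ccc([N:2]=[N+:7]=[N-:4])cc1`, which bears N2, N4 and N7, and partner B is `[CH:1]#[C:5]CO`, which bears C1 and C5. In the drawing N2 carries the aryl ring with its methoxy group, N4 is the terminal nitrogen, C5 carries the hydroxymethyl group and C1 carries a hydrogen. Two bonds form, N2-C5 and N4-C1. The product holds a five-membered ring.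

Neither molecule was expected to be strongly activated. The methoxy group should raise the filled orbitals of the azide, and that should help only slightly. The hydroxymethyl group was expected to be electronically neutral. The forecaster expected the aryl nitrogen beside the substituted carbon to push the barrier up somewhat. The forecaster inferred its figure for the barrier from these points.

For the geometry, the forecaster expected two forming bonds of unequal length. The forecaster mistook N4 for the more nucleophilic end, which in an azide is the substituted nitrogen, here N2, and saw C1 as the less encumbered carbon, so it expected N4-C1 to be the shorter bond. N2-C5 would then be the longer one, between the aryl-bearing nitrogen and the substituted carbon. Both distances were expected to remain far from those of the finished ring. The forecaster reasoned that closing the ring would release a great deal of energy, and that the transition state should therefore sit early on the path.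

The calculation comes next. The setting, unless another is named: enthalpy, ωB97M-V/def2-TZVP//B3LYP-D3(BJ)/def2-SVP, the gas phase, with a barrier measured from the separated molecules. The path runs in one stage. The saddle point that separates the two ends has a single imaginary frequency of 412i cm-1. Among the frontier orbitals of the separate molecules, the gap from the HOMO of partner A to the LUMO of partner B at B3LYP-D3(BJ)/def2-SVP, 6.2 eV, is smaller than the gap from the HOMO of partner B to the LUMO of partner A at B3LYP-D3(BJ)/def2-SVP, 6.5 eV.

Now the height of the climb. Reaching the saddle-point shape takes an electronic distortion energy of partner A of 19.0 kcal/mol at B3LYP-D3(BJ)/def2-SVP in the gas phase. The other molecule takes an electronic distortion energy of partner B of 7.5 kcal/mol at B3LYP-D3(BJ)/def2-SVP in the gas phase. Set against these stands an electronic interaction energy of -14.1 kcal/mol between the two distorted partners at the transition state at B3LYP-D3(BJ)/def2-SVP in the gas phase. In plain electronic terms the path has a 12.5 kcal/mol barrier above the separated molecules, in electronic energy at B3LYP-D3(BJ)/def2-SVP in the gas phase. The step itself has an 18.6 kcal/mol barrier above the separated molecules, in enthalpy at ωB97M-V/def2-TZVP//B3LYP-D3(BJ)/def2-SVP in the gas phase. The blind forecast of 25.0 kcal/mol for the barrier in enthalpy above the separated molecules at ωB97M-V/def2-TZVP//B3LYP-D3(BJ)/def2-SVP in the gas phase was 6.4 kcal/mol too high.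

The geometry of the saddle point is the next part of the question. The optimised structure has an N2-C5 distance of 2.25 Å at the transition state. The forecast of 2.30 Å for N2-C5 was 0.05 Å too long, which counts as a hit. For the second new bond the same structure has an N4-C1 distance of 2.09 Å. The forecast of 2.10 Å for N4-C1 was 0.01 Å too long, which counts as a hit. Set side by side, N4-C1 at the transition state, 2.09 Å, is shorter than N2-C5, 2.25 Å. The motion across the saddle point divides between these two bonds. N2-C5 makes up 31% of the stretching of the two forming bonds in the imaginary mode, and N4-C1 makes up 69% of the stretching of the two forming bonds in the imaginary mode. The finished ring has an N2-C5 distance of 1.37 Å at the product end of the path and an N4-C1 distance of 1.36 Å. Across the whole step the calculation finds a reaction energy of -70.6 kcal/mol between the separate, relaxed molecules of the two sides, in enthalpy at ωB97M-V/def2-TZVP//B3LYP-D3(BJ)/def2-SVP in the gas phase.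

That leaves the look of the transition state, and for this the bond orders are needed. The charges are IAO charges and the bond orders are of Wiberg's kind, in the IAO basis, at B3LYP-D3(BJ)/def2-SVP. The two new bonds appear as N2-C5 with a bond order of 0.25 at the transition state and N4-C1 with a bond order of 0.34. Within the azide and the alkyne the saddle point has N2-N7 with a bond order of 1.42, N7-N4 with a bond order of 2.10 and C5-C1 with a bond order of 2.52. The pair of new bonds shows a synchronicity of 0.89 at the transition state. Measured along the way to the product, N2-C5 has covered 20% of the way to its product bond order at the transition state, and N4-C1 has covered 25% of the way to its product bond order. The two forming bonds have made 23% of their change in bond order on average. The blind forecast that the transition state would be early holds: this is an early transition state.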